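At the reactant end of the path, before any bond has started to change, the step stands as `O=C(C(F)(F)F)[C:7]#[N+:4][S-:2].COC[C:1]#[N:9]>>COC[c:1]1[s:2][n:4][c:7](C(=O)C(F)(F)F)[n:9]1`. Two molecules are present at this end, and neither has yet a bond to the other. One is `O=C([C:7]#[N+:4][S-:2])C(F)(F)F`, a chain of three atoms, C7, N4 and S2, in which C7 and N4 share a triple bond and S2 is joined to N4 by a single bond. N4 carries a formal positive charge and S2 a formal negative charge. C7 is the carbon end of the chain, and its one substituent is a trifluoroacetyl group: a ketone carbonyl stands directly on C7, and the carbonyl carbon bears the trifluoromethyl group. S2 and N4 carry no substituent. The other molecule is `COC[C:1]#[N:9]`, methoxyacetonitrile. Here C1 and N9 share a triple bond, N9 is a bare terminal atom, and C1 bears a methylene group, which in turn bears a methoxy group, the ether oxygen standing two bonds from C1.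

The step drawn here, read from left to right, is a 1,3-dipolar cycloaddition of a nitrile sulfide to a nitrile.

Read across the arrow, the labels fix which atoms meet. C7-N9 forms, joining the carbon end of the chain to the nitrogen of the nitrile. S2-C1 forms, joining the sulfur end of the chain to the carbon of the nitrile. Each of these two new bonds links one molecule to the other. C7 and N4 stay bonded, as do C1 and N9, but the triple bonds of the reactants are gone as drawn: in the product, C7-N4 and N9-C1 are both bonds of the ring. The sulfur stays on its nitrogen. The product, `COC[c:1]1[n:9][c:7](C(=O)C(F)(F)F)[n:4][s:2]1`, has a five-membered ring of two carbons, two nitrogens and one sulfur, and it is drawn with no formal charge on any atom. Going round from C1, the ring atoms are S2, N4, C7 and N9, and N9 is bonded back to C1. The trifluoroacetyl group remains on C7 and the methoxymethyl group on C1, and no bond within either group changes as drawn. How far have C7-N9 and S2-C1 come at the saddle point, and where does that place this step among its like?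

A bond's progress is the share made of its change in Wiberg bond order from end to end of the path; the energies, electronic, in the gas phase, at B3LYP-D3(BJ)/def2-SVP, count from the complex of the two partners. The barrier comes to 10.5 kcal/mol, the reaction energy to -46.3 kcal/mol. At the saddle point C7-N9 measures 2.10 Å (bond order 0.27) and S2-C1 measures 2.67 Å (bond order 0.21). On the mean the two forming bonds have come 20% of their way at the saddle point; the 61 steps of its class computed alike show a median of 19%, eight of ten between 17% and 22%: this step lies inside that span. Halved at the median of their reaction energies, -51.8 kcal/mol, these steps show a median of 18% at the saddle points of the more downhill half and of 20% in the other half: in this class the bonds have come less far at the saddle points of the more downhill steps; this step is of the less downhill half. Three classes computed alike, in the order of their median reaction energies, each with that median and with the median of how far the bonds have come at its saddle points: this step's class, 61 steps: -51.8 kcal/mol, 19%; a 1,3-dipolar cycloaddition of a sulfine (a thiocarbonyl oxide) to an alkene, 511 steps: -32.1 kcal/mol, 37%; a 1,3-shift of a silyl group from nitrogen to oxygen, 162 steps: +4.6 kcal/mol, 52%. In this step's class the bonds have come within 3 points of the class's median in eight of ten or more of the steps: so much to allow for on a next step of the class; less far the more downhill that next step is. On the same geometries the more reliable ωB97M-V/def2-TZVP gives this step a reaction energy of -56.8 kcal/mol. At ωB97M-V/def2-TZVP the median reaction energy for this step's class would be about -60 kcal/mol in place of -51.8 kcal/mol. At ωB97M-V/def2-TZVP the median reaction energy for the 1,3-dipolar cycloaddition of a sulfine to an alkene would be about -28 kcal/mol in place of -32.1 kcal/mol.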